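The ring to watch is the ring of five reacting atoms at the saddle point of `O=[S@:2](c1ccoc1)[O:9][CH2:4][CH:6]=[CH2:7]>>O=[S@@:2](c1ccoc1)([CH2:7][CH:6]=[CH2:4])=[O:9]`: S2, O9, C4, C6 and C7. As drawn, from left to right, this step is a [2,3] rearrangement of an allyl sulfinate to an allyl sulfone.

What can be read off the drawing before any energy is asked for? In the reactant, S2 carries the furan ring, a terminal oxygen and O9, and O9 leads through the methylene carbon C4 to the double bond between C6 and C7. In the product, S2 carries C7 and both oxygens. The new bond C7-S2 forms, and C4-O9 breaks. C6-C4 rises to a double bond, C7-C6 drops to a single bond, and O9-S2 rises to a double bond.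

The drawing stops there, and a sceptic wants three things from the calculation. How high does the saddle point stand above the reactant? Where does the product stand? How far does each number differ from level to level?

The saddle point and the minima on both sides were optimised at B3LYP-D3(BJ)/def2-SVP, and each further level is a single point on those geometries. For the numbers that come next, here the level is B3LYP-D3(BJ)/def2-SVP in the gas phase, energies are told in electronic energy and a barrier is measured from the reactant at its lowest located minimum, save where something else is named.

What height does the calculation find for the saddle point? The step has a barrier of 35.8 kcal/mol at B3LYP-D3(BJ)/def2-SVP in the gas phase, in electronic energy, above the reactant at its lowest located minimum. And the two ends of the step? They are separated by a reaction energy of 2.2 kcal/mol at B3LYP-D3(BJ)/def2-SVP in the gas phase, in electronic energy, between the reactant and the product, each at its lowest located minimum.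

Which barrier belongs to B3LYP/6-31G(d)? On the same geometries, the calculation returns a barrier of 34.5 kcal/mol at B3LYP/6-31G(d)//B3LYP-D3(BJ)/def2-SVP in the gas phase, in electronic energy, above the reactant at its lowest located minimum. For the two ends it returns a reaction energy of -0.5 kcal/mol at B3LYP/6-31G(d)//B3LYP-D3(BJ)/def2-SVP in the gas phase, in electronic energy, between the reactant and the product, each at its lowest located minimum. In electronic energy in the gas phase, the change from B3LYP-D3(BJ)/def2-SVP to B3LYP/6-31G(d)//B3LYP-D3(BJ)/def2-SVP lowers the barrier, counted from the reactant at its lowest located minimum, by 1.3 kcal/mol.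

What about PBE0-D3(BJ)/def2-SVP? Here the calculation arrives at a barrier of 37.1 kcal/mol at PBE0-D3(BJ)/def2-SVP//B3LYP-D3(BJ)/def2-SVP in the gas phase, in electronic energy, above the reactant at its lowest located minimum. The ends of the step stand at a reaction energy of -1.9 kcal/mol at PBE0-D3(BJ)/def2-SVP//B3LYP-D3(BJ)/def2-SVP in the gas phase, in electronic energy, between the reactant and the product, each at its lowest located minimum. In electronic energy in the gas phase, the change from B3LYP-D3(BJ)/def2-SVP to PBE0-D3(BJ)/def2-SVP//B3LYP-D3(BJ)/def2-SVP raises the barrier, counted from the reactant at its lowest located minimum, by 1.3 kcal/mol.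

What does M06-2X/def2-TZVP report? On those geometries it comes to a barrier of 38.5 kcal/mol at M06-2X/def2-TZVP//B3LYP-D3(BJ)/def2-SVP in the gas phase, in electronic energy, above the reactant at its lowest located minimum. Its figure for the ends is a reaction energy of -9.8 kcal/mol at M06-2X/def2-TZVP//B3LYP-D3(BJ)/def2-SVP in the gas phase, in electronic energy, between the reactant and the product, each at its lowest located minimum. In electronic energy in the gas phase, the change from B3LYP-D3(BJ)/def2-SVP to M06-2X/def2-TZVP//B3LYP-D3(BJ)/def2-SVP raises the barrier, counted from the reactant at its lowest located minimum, by 2.7 kcal/mol.

That leaves ωB97M-V/def2-TZVP, and the same two questions. The computed height is a barrier of 37.1 kcal/mol at ωB97M-V/def2-TZVP//B3LYP-D3(BJ)/def2-SVP in the gas phase, in electronic energy, above the reactant at its lowest located minimum. For the ends there stands a reaction energy of -12.0 kcal/mol at ωB97M-V/def2-TZVP//B3LYP-D3(BJ)/def2-SVP in the gas phase, in electronic energy, between the reactant and the product, each at its lowest located minimum. In electronic energy in the gas phase, the change from B3LYP-D3(BJ)/def2-SVP to ωB97M-V/def2-TZVP//B3LYP-D3(BJ)/def2-SVP raises the barrier, counted from the reactant at its lowest located minimum, by 1.3 kcal/mol.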